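For the transfer of two hydrogen atoms in `O[CH:5]=[CH2:9].N[CH:4](N)[CH:6](N)N>>N[C:4](N)=[C:6](N)N.O[CH2:5][CH3:9]`, how high is the barrier, and what kind of transition state does the step have? The energies are electronic energies at B3LYP-D3/TZVP in the gas phase, each side as the set optimised it, each molecule on its own: the energies and the saddle point come from the RGD1 data set, which assigned the saddle point to this reaction with a trained classifier and reports no path followed from it at a DFT level. Ours are the bond orders (Wiberg, IAO basis) and the IAO charges, at B3LYP-D3(BJ)/def2-SVP on the set's geometries.

Read the structures side by side. In the reactants, H6 is bonded to C6 and H4 to C4, the two neighbouring carbon atoms that each carry two amino groups. In the products, the former H6 is bonded to C5, the carbon atom that carries the hydroxyl group, and H4 to the methylene carbon C9. Two bonds to hydrogen break, H6-C6 and H4-C4. Two bonds form, C5-H6 and C9-H4. C6-C4 rises to a double bond, and C5-C9 drops to a single bond. The reacting atoms C4, C6, H6, C5, C9 and H4 form a ring of six atoms at the transition state.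

Do the two hydrogen atoms stand alike in that ring? The optimised saddle point has C5-H6 at 1.53 Å and C9-H4 at 1.28 Å and H6-C6 at 1.26 Å and H4-C4 at 1.50 Å at the transition state. On the two new bonds, the bond order of C9-H4 at the transition state, 0.59, is larger than that of C5-H6, 0.34. On the two breaking bonds, the bond order of H4-C4 at the transition state, 0.35, is smaller than that of H6-C6, 0.59.

How far has each bond come? For the hydrogen atom H4: C9-H4 stands at 61% of its change in bond order at the transition state, and H4-C4 stands at 62% of its change in bond order. For the hydrogen atom H6: C5-H6 stands at 36% of its change in bond order, and H6-C6 stands at 37% of its change in bond order. How evenly do the changes share the work? The computed bond orders yield a synchronicity of 0.83 at the transition state.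

Where does the transition state stand overall? In the calculation, on average the four forming and breaking bonds stand at 49% of their change in bond order at the transition state, and this is a central transition state.

How high is the climb? The calculation finds a 47.9 kcal/mol barrier above the separate reactants. The two sides differ by a reaction energy that comes to -6.5 kcal/mol. The way back has a reverse barrier above the separate products that comes to 54.4 kcal/mol.

Answer: a barrier of 47.9 kcal/mol above the separate reactants at B3LYP-D3/TZVP; a central transition state. A second calculation, at the more reliable ωB97M-V/def2-TZVP//B3LYP-D3(BJ)/def2-SVP and with each molecule at its lowest located minimum, gives this step a forward barrier of 57.3 kcal/mol.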